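`C[C:9]1=[C:5](c2ccc(C#N)cc2)[CH2:10][CH:7]=[CH:6][CH2:3]1`

The question is which bonds change in this step, between which atoms, and what barrier the calculation assigns to it. A para-cyanophenyl group on C5 and a methyl group on C9 sit next to the methylene carbons C10 and C3 in the reaction as drawn, `C[C:9]1=[C:5](c2ccc(C#N)cc2)[CH2:10][CH:7]=[CH:6][CH2:3]1>>C[c:9]1[c:5](-c2ccc(C#N)cc2)[cH:10][cH:7][cH:6][cH:3]1.[H][H]`. As drawn, from left to right, this step is a loss of dihydrogen from a cyclohexa-1,4-diene to an arene.

The reactant holds one six-membered carbon ring with two drawn double bonds, C5-C9 and C6-C7. C10 and C3 are joined through C7 and C6 on one side of the ring and through C5 and C9 on the other. Each of these two methylene carbons carries two hydrogens. The hydrogens that react are H10 on C10 and H3 on C3. The C10-H10 bond breaks, the C3-H3 bond breaks, and the new bond H10-H3 forms. These two hydrogens make up dihydrogen, the second product. C10-C5, C10-C7, C9-C3 and C3-C6, each drawn single in the reactant, gain double-bond character. C5-C9 and C6-C7, drawn double in the reactant, become bonds of the benzene ring. In the arene, C10 and C3 each carry one hydrogen, and the methyl group and the para-cyanophenyl group stand on neighbouring ring carbons, C9 and C5.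

A barrier is counted from the reactant at its lowest located minimum; the level is B3LYP-D3(BJ)/def2-SVP throughout, and the kind of energy is electronic; nothing was optimised in a solvent model: the gas-phase geometries are kept, and the energy in such a model is computed on them as they are. This step's barrier is 45.6 kcal/mol in the gas phase and 45.2 kcal/mol in a conductor-like polarizable continuum model of acetonitrile; the shift with the change of medium is -0.4 kcal/mol. With 117 steps of this class counted, a median shift of -0.3 kcal/mol is found, and a span of -0.5 kcal/mol to -0.1 kcal/mol for eight of ten; this step belongs to those counted and lies within that span. Where a further step of this class comes in, the estimate of the barrier in the conductor-like model of acetonitrile is the value in the gas phase less 0.3 kcal/mol, plus or minus 0.2 kcal/mol, the farthest that the span runs from its median; that margin is on the change of medium alone; with 0.2 kcal/mol of margin on 0.3 kcal/mol, eight cases of ten share the sign of the shift, while its size runs from -0.5 kcal/mol to -0.1 kcal/mol. With this step's own numbers the rule reads 45.6 kcal/mol less 0.3 kcal/mol, or 45.3 kcal/mol; in the conductor-like model of acetonitrile the calculation finds 45.2 kcal/mol; the gap, 0.1 kcal/mol, lies inside the margin; with nothing taken off the gap would be 0.4 kcal/mol.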